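`CC[C:4]#[N+:5][CH2-:6].C[C:9]#[C:2]c1cccc(Cl)c1`

Two bonds have to be made: C4-C2 and C6-C9. As drawn, none has to be broken. I write the step down in full: `CC[C:4]#[N+:5][CH2-:6].C[C:9]#[C:2]c1cccc(Cl)c1>>CC[C:4]1=[N:5][CH2:6][C:9](C)=[C:2]1c1cccc(Cl)c1`. As drawn, from left to right, this step is a 1,3-dipolar cycloaddition of a nitrile ylide to an alkyne.

I take the left-hand molecule, `[CH2-:6][N+:5]#[C:4]CC`, atom by atom. C4 carries the ethyl group. C4 is triply bonded to N5. N5 bears the formal plus charge and is bonded to C6. C6 is a methylene end with the formal minus charge. So this molecule offers two carbon ends, C4 and C6, with N5 between them.

Now the right-hand molecule, `C[C:9]#[C:2]c1cccc(Cl)c1`. C2 and C9 are the two alkyne carbons. C9 carries the methyl group. C2 carries the benzene ring with its chlorine. The labels pair them up for me: C4 goes to C2, and C6 goes to C9. The ethyl-bearing carbon meets the aryl-bearing carbon, and the methylene end meets the methyl-bearing carbon.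

I count the ring that those two new bonds close: C4, N5, C6, C9, C2. Five atoms. The product is `CC[C:4]1=[N:5][CH2:6][C:9](C)=[C:2]1c1cccc(Cl)c1`. In it C4 is doubly bonded to N5, N5 is singly bonded to C6, and C2-C9 is drawn double where it was drawn triple. The chlorophenyl ring, the ethyl group and the methyl group stay on as substituents of the new ring.

That is what the drawing can tell me. Now I need the calculation, and I fix its terms. Unless something else is named, an energy here is an electronic energy at B3LYP-D3(BJ)/def2-SVP in the gas phase and a barrier is counted from the complex of the two partners. The bond orders are of Wiberg's kind, in the IAO basis and the charges are IAO charges.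

I follow the path from the reactant end. Along the path the bonds change in one stage. Where does the transition state lie? The transition state is reached at 27% of the stretch of the path in which the bonds change. How far have the forming bonds come there? At the transition state the two forming bonds stand, on average, at 18% of their change in bond order; under 40% counts as early and over 60% as late, so it is early; the per cent of the stretch measures something else, the place on the way. How far apart do C4 and C2 stand there, and C6 and C9? In the calculation, the point at 27% of the stretch of the path in which the bonds change has an electronic energy at B3LYP-D3(BJ)/def2-SVP in the gas phase of 13.7 kcal/mol above the complex of the two partners, with 2.47 Å for C4-C2 (bond order 0.16), 2.47 Å for C6-C9 (0.22). How high is that saddle point? The climb comes out as a 13.7 kcal/mol barrier in electronic energy above the complex of the two partners at B3LYP-D3(BJ)/def2-SVP in the gas phase. Beside it stands a 14.5 kcal/mol barrier in electronic energy above the complex of the two partners at ωB97M-V/def2-TZVP//B3LYP-D3(BJ)/def2-SVP in the gas phase.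

I stay with C4-C2 and C6-C9 and read them once more. The point at 99% of the stretch of the path in which the bonds change has an electronic energy at B3LYP-D3(BJ)/def2-SVP in the gas phase of 58.9 kcal/mol below the complex of the two partners, with 1.65 Å for C4-C2 (bond order 0.96), 1.54 Å for C6-C9 (0.99). The point at 99% of that stretch is not the path's end: its energy stands 23.2 kcal/mol above the minimum at the product end of the path. The step has a reaction energy of -82.1 kcal/mol in electronic energy between the minima at the two ends of the path at B3LYP-D3(BJ)/def2-SVP in the gas phase.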